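How high is the barrier for the saturated ring of this compound to fold out of its starting shape? Here is the drawing: `O=S(C)(NC(c1cc(c(cc1F)O[CH2:7][CH:5]1[CH2:6][CH2:2][O:1][CH2:4][CH2:3]1)Cl)=O)=O`. The origin of geometries and energies is OrbMol v2, which is a neural network potential. The moving part is the ring C3-C4-O1-C2-C6-C5, with O1 opposite C5. No bond forms or breaks: this is a tetrahydropyran ring moving out of its chair. A single substituent hangs on that ring: C7 on C5, a methylene that links through an ether oxygen to a benzene ring. The benzene ring holds a chlorine beside the ether oxygen, a fluorine on the far side, and a carbonyl carrying a methanesulfonyl amide. C3, C4, C2 and C6 carry only hydrogens. The drawing leaves questions open: where does C7 stand on the ring, what shape does the ring reach, and how far does it pucker along the way? C7 on C5 is equatorial in the starting chair. A chair stands at the start and a twist-boat at the end. In the chair the total pucker of the ring is 0.56 Å, at the saddle point 0.58 Å, in the twist-boat 0.78 Å. Gas-phase electronic energy is meant, counted from the starting form. On its way out, the ring climbs a barrier of 10.5 kcal/mol. A single initial conformer stands behind the barrier. The step ends 5.2 kcal/mol above its start. The potential mimics ωB97M-V with def2-TZVPD. From the twist-boat, the ring faces a barrier of 5.3 kcal/mol for the way back. Other ways out of this chair, and the other chair, were not computed.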